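`N#CC[C@H:5]1[CH2:8][C:9](=O)[O:4]1>>N#CC[CH:5]=[CH2:8].O=[C:9]=[O:4]`

`CCC[C@H:5]1[CH2:8][C:9](=O)[O:4]1>>CCC[CH:5]=[CH2:8].O=[C:9]=[O:4]`

One class holds both reactions shown: taken from left to right as drawn, either one is a loss of carbon dioxide from a beta-lactone ([2+2] cycloreversion to an alkene).

Both the cyanomethyl member and the propyl member start from the same four-membered ring of C5, C8, C9 and O4, with C9 bearing a carbonyl oxygen outside the ring and C8 a pair of hydrogens. On the right-hand side of each stand two molecules, an alkene and carbon dioxide. The ring is gone there: C8-C9 breaks and C5-O4 is lost. C8-C5 rises to a double bond, that of the alkene, and O4-C9 rises to a double bond in carbon dioxide. The one group that is changed is the substituent on C5. In the cyanomethyl member it is a methylene carrying a cyano group; in the propyl member it is an unbranched chain of three carbons. On the left-hand side the group sits on C5, a ring atom bonded to O4. On the right-hand side it sits on C5 as an alkene carbon, and carbon dioxide carries neither group.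

At neither level is a structure relaxed again: reactants and products stand as optimised at B3LYP-D3(BJ)/def2-SVP; a reaction energy is, for both members, the difference between the separate, relaxed molecules of the two sides, left-hand side subtracted from right-hand side; which member has the lower, that is the more negative, reaction energy is said only for differences above 1.0 kcal/mol; only the level changes; the reaction energies stay electronic and in the gas phase. At M06-2X/def2-TZVP the reaction energy of the cyanomethyl member is -9.9 kcal/mol and that of the propyl member -7.3 kcal/mol; the cyanomethyl member's reaction energy is the lower of the two, by 2.6 kcal/mol. At ωB97M-V/def2-TZVP the cyanomethyl member shows a reaction energy of -8.7 kcal/mol, the propyl member one of -6.2 kcal/mol; the cyanomethyl member's reaction energy is the lower of the two, by 2.5 kcal/mol. Run the propyl member's reaction forwards and the cyanomethyl member's backwards, on paper: the energy of that exchange is the propyl member's reaction energy less the cyanomethyl member's. From M06-2X/def2-TZVP to ωB97M-V/def2-TZVP, +1.2 kcal/mol is the shift of the cyanomethyl member's reaction energy and +1.1 kcal/mol that of the propyl member's: the difference goes from +2.6 kcal/mol to +2.5 kcal/mol, a change of 0.1 kcal/mol. Within the class (196 counted pairs from 106 reactions), the median sizes are 1.7 kcal/mol for the shift of a reaction energy and 0.3 kcal/mol for the change of a difference; in eight pairs out of ten the change stays at 0.5 kcal/mol or less; a lower member is named at M06-2X/def2-TZVP in 140 pairs; at ωB97M-V/def2-TZVP that member stays lower in 137, gives way in none, and the call is too close in 3; this pair is one of the pairs counted for the class. If a pair is a new one of this class, carry the difference at M06-2X/def2-TZVP over unchanged; eight times out of ten the difference at ωB97M-V/def2-TZVP lies within 0.5 kcal/mol of that; in 137 of the 140 ranked pairs the lower member stays the same; single reaction energies are shifted at least twice as much, 1.7 kcal/mol against 0.3 kcal/mol in the median; the 0.5 kcal/mol reflects how the differences scatter, not how accurate either level is. For this pair the rule is off by 0.1 kcal/mol, a miss within the 0.5 kcal/mol that covers eight pairs in ten; at M06-2X/def2-TZVP as at ωB97M-V/def2-TZVP, the lower reaction energy belongs to the cyanomethyl member.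

How often such an estimate holds was counted on some computed cases of the class; for further cases it may hold less often.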